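The reaction as drawn is `[CH3:5][OH:7].COc1ccc([C@@H](C)[CH:6]=[O:2])cc1>>[CH2:5]=[O:7].COc1ccc([C@@H](C)[CH2:6][OH:2])cc1`. As drawn, from left to right, this step is an uncatalysed transfer of two hydrogens from an alcohol to a carbonyl group. On one side stands methanol: C5 carries O7, H5 and two further hydrogens, and O7 carries H7. On the other side stands an aldehyde: C6 bears a double bond to O2, one hydrogen and one carbon neighbour. That neighbour is a stereocentre with a methyl group, a hydrogen and an aryl ring on it, and the ring has a methoxy group para to the stereocentre. H5 passes from C5 to C6: H5-C5 breaks and H5-C6 forms. H7 passes from O7 to O2: O7-H7 breaks and H7-O2 forms. C5-O7 rises to a double bond, and C5 ends up as the carbon of formaldehyde, with two hydrogens on it. C6-O2 drops to a single bond, and C6 ends up as a methylene group in the product alcohol, with O2 and H7 as its hydroxyl group. The level is B3LYP-D3(BJ)/def2-SVP throughout, and the kind of energy is electronic; the structures are the gas-phase ones throughout, and a solvent model is laid on them in single-point calculations; each barrier stands above the separated molecules. For this step a barrier of 24.1 kcal/mol in a conductor-like polarizable continuum model of acetonitrile stands beside one of 23.2 kcal/mol in the SMD (solvation model based on density) continuum model of acetonitrile; that makes a shift of -0.9 kcal/mol. Looking at all 249 counted steps of this class, the shifts centre on a median of -0.8 kcal/mol, with eight of ten inside -1.0 kcal/mol to -0.5 kcal/mol; this step belongs to those counted and lies within that span. Turning to a further step of this class, take 0.8 kcal/mol off its barrier in the conductor-like model of acetonitrile to estimate the one in the SMD model of acetonitrile; the margin that goes with the estimate is 0.3 kcal/mol (so far does the span reach from its median); that margin is on the change of model alone. Taking this step as the case, 24.1 kcal/mol less 0.8 kcal/mol is 23.3 kcal/mol, beside 23.2 kcal/mol computed in the SMD model of acetonitrile; the gap, 0.1 kcal/mol, lies inside the margin; without the 0.8 kcal/mol of the rule the gap is 0.9 kcal/mol. On the same geometries the more reliable ωB97M-V/def2-TZVP puts this step's gas-phase barrier 8.1 kcal/mol higher than B3LYP-D3(BJ)/def2-SVP does.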